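Start with what is drawn. The dipole `[O-:1][N+:9]#[C:5]Br` is three atoms in a row, C5, N9 and O1, with a bromine on C5 and the formal negative charge on O1. The partner `C=CCN1C(=O)[CH:6]=[CH:2]C1=O` is a five-membered imide ring. Its ring alkene carbons C6 and C2 each sit next to a carbonyl group, and the ring nitrogen carries an allyl group that is several bonds away from them. In the same step C5-C6 forms and O1-C2 forms. C5-N9 drops to a double bond, and C6-C2 drops to a single bond. The product `C=CCN1C(=O)[C@H]2C(Br)=NO[C@H]2C1=O` has a new five-membered ring fused onto the imide ring.

Now the view from the structures alone. The forecaster reasoned that the imide ring locks the alkene in a cis arrangement, so that little distortion should be needed to reach a bonding geometry. It reasoned that the two carbonyl groups pull density out of the alkene and should make it a good acceptor toward the oxygen end of the dipole. The bromine was thought to leave C5 open and to make the dipole slightly electrophilic. The allyl group was expected to play no part. From all this the forecaster expected an easy climb. For the reaction energy the forecaster argued that two pi bonds are traded for two sigma bonds, which should release a lot of energy. It thought that ring fusion and the lost conjugation with the carbonyl groups would take something back.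

Convention for these notes: what follows is electronic energy at ωB97M-V/def2-TZVP on geometries from B3LYP-D3(BJ)/def2-SVP in the gas phase wherever nothing else is named, with each barrier counted from the separated molecules. For the saddle point, where the reacting atoms form a ring of five atoms, the calculation finds a barrier of 6.5 kcal/mol in electronic energy above the separated molecules at ωB97M-V/def2-TZVP//B3LYP-D3(BJ)/def2-SVP in the gas phase. On the climb, the blind forecast of 11.5 kcal/mol for the barrier in electronic energy above the separated molecules at ωB97M-V/def2-TZVP//B3LYP-D3(BJ)/def2-SVP in the gas phase was 5.0 kcal/mol too high. The product side comes with a reaction energy in electronic energy between the separate, relaxed molecules of the two sides at ωB97M-V/def2-TZVP//B3LYP-D3(BJ)/def2-SVP in the gas phase that comes to -55.6 kcal/mol. The blind forecast of -47.0 kcal/mol for the reaction energy in electronic energy between the separate, relaxed molecules of the two sides at ωB97M-V/def2-TZVP//B3LYP-D3(BJ)/def2-SVP in the gas phase was 8.6 kcal/mol too high.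

Next, the kind of energy, same saddle point throughout. For the vibrational ground level, going from electronic energy to electronic energy with zero-point energy at B3LYP-D3(BJ)/def2-SVP in the gas phase moves the barrier, counted from the separated molecules, by 0.6 kcal/mol, which counts as about the same. The enthalpy of activation is the enthalpy of the transition state minus that of the starting point, that is, electronic energy plus zero-point and thermal terms. Here going from electronic energy to enthalpy at B3LYP-D3(BJ)/def2-SVP in the gas phase moves the barrier, counted from the separated molecules, by 0.1 kcal/mol, which counts as about the same. The free-energy step is another matter: going from electronic energy to free energy (harmonic, 1 atm) at B3LYP-D3(BJ)/def2-SVP in the gas phase raises the barrier, counted from the separated molecules, by 13.0 kcal/mol. With the low modes treated differently and the standard state switched, I get a barrier of 17.8 kcal/mol in free energy (low modes after Grimme, 1 M) above the separated molecules at ωB97M-V/def2-TZVP//B3LYP-D3(BJ)/def2-SVP in the gas phase.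

Last, the starting point of the count. The two partners can form a complex, and from that zero the same saddle point shows a barrier of 12.4 kcal/mol in electronic energy above the complex of the two partners at ωB97M-V/def2-TZVP//B3LYP-D3(BJ)/def2-SVP in the gas phase.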